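`[Rh+2:1]<-1<-2<-3<-4(<-[c]5(C)[c-]1([c]2([c]4(C)[c]35C)C)C)([O:2]C(=[O:3])C(C)(C)C)<-[n:6]1n(/c(=N/[H])ccc1-c1[cH:5]cccc1)CCCC(O)=O`

Before and after this step, the acid-tipped chain stays on the ring nitrogen beside N6, the imine group stays on the ring carbon next to that nitrogen, and N6 stays on the metal. Here is the whole change, for you to look at before we talk it through: `[Rh+2:1]<-1<-2<-3<-4(<-[c]5(C)[c-]1([c]2([c]4(C)[c]35C)C)C)([O:2]C(=[O:3])C(C)(C)C)<-[n:6]1n(/c(=N/[H])ccc1-c1[cH:5]cccc1)CCCC(O)=O>>[Rh+2:1]1<-2<-3<-4<-5(<-[c]6([c]5([c]4([c-]2(C)[c]36C)C)C)C)(<-[n:6]2n(CCCC(O)=O)/c(=N/[H])ccc2-c2[c:5]1cccc2)<-[O:2]=C([OH:3])C(C)(C)C`. The change drawn is a metalation of an aromatic carbon by rhodium, with the proton passed to a bound carboxylate. The ligands on Rh1 at the start include pentamethylcyclopentadienyl and pivalate. Behind both energies and geometries stands OrbMol v2, which is a neural network potential. By the drawing, Rh1-C5 and H5-O3 form, and C5-H5 breaks. C5 belongs to the phenyl ring on the carbon beside N6, and O3 is the pivalate oxygen that stands off the metal. In the end form that phenyl ring and N6 together hold the metal in a new ring, and pivalic acid sits on Rh1 through O2. The complex carries one positive charge overall, with no counterion.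

The drawing leaves a few things open. How far from the metal does C5 wait before the step begins? Does O2 hold on to the metal while the proton moves? How straight is the path of H5 from C5 to O3? And how steep is the climb?

Start with the carbon and the metal. At the start C5 touches Rh1, though no bond is drawn. Rh1-C5 goes from 2.56 Å through 2.22 Å at the saddle point to 2.02 Å. The new ring takes shape around that contact: Rh1-N6 runs from 2.18 Å through 2.16 Å in the transition structure to 2.15 Å, and the angle N6-Rh1-C5 goes from 76° at the saddle to 78° in the product form.

Now follow the proton. C5-H5 goes from 1.10 Å in the reactant form to 1.31 Å at the saddle. H5-O3 runs from 1.34 Å at the saddle to 0.98 Å in the product form. At the saddle point the angle C5-H5-O3 comes to 166°.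

Then look at the oxygen that carries the pivalate. At the saddle point Rh1-O2 comes to 2.10 Å; it is 2.05 Å in the reactant form and 2.16 Å in the product form, and the angle O2-Rh1-C5 is 100° at the saddle.

Before you read the energies, keep the limits of the count in view. Opening the carboxylate chelate comes before this step and is not in the barrier. OrbMol v2 was fitted to ωB97M-V/def2-TZVPD, and a small network trained at this level on similar steps corrected its electronic energies. Zero-point energy is not part of the electronic energies, while a hydrogen moves in this step. The measure is gas-phase electronic energy, from the starting form. The forward step takes a climb of 5.2 kcal/mol to the saddle point. The barrier rests on one initial conformer. The end lies 12.9 kcal/mol below the start. That leaves 18.1 kcal/mol for the reverse step.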